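Look first at the groups in `CC[CH:7]=[N+:4]=[N-:2].CN(C)C(=O)[C:3]#[N:5]>>CC[C@H:7]1[N:4]=[N:2][N:5]=[C:3]1C(=O)N(C)C`. C7 carries an ethyl group and one hydrogen and is bound to N4, which bears the formal positive charge, while N2 at the end of the chain bears the formal negative charge. In the partner, C3 carries the dimethylamide group through its carbonyl carbon and is joined to N5 by a triple bond.

Which bonds must change? C7-C3 and N2-N5 are the two new bonds, and the product holds a ring of five atoms: C7, N4, N2, N5 and C3. C7-N4 drops to a single bond. C3-N5 is drawn triple on the left and double on the right. The step drawn here, read from left to right, is a 1,3-dipolar cycloaddition of a diazo compound to a cyano group.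

Where was the geometry found? The saddle point and the minima on both sides were optimised at B3LYP-D3(BJ)/def2-SVP, and each further level below is a single point on those structures. At the saddle point the reacting atoms form a ring of five atoms.

How high is the barrier at the level of the geometry, and what does the whole step release or cost? The level is B3LYP-D3(BJ)/def2-SVP in the gas phase, the energies are given in electronic energy and a barrier is counted from the separated molecules, unless something else is named. The calculation finds a barrier of 6.6 kcal/mol above the separated molecules, in electronic energy at B3LYP-D3(BJ)/def2-SVP in the gas phase. For the whole step there is a reaction energy that comes to -18.9 kcal/mol between the separate, relaxed molecules of the two sides, in electronic energy at B3LYP-D3(BJ)/def2-SVP in the gas phase.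

What comes out when the basis set is exchanged and B3LYP-D3(BJ)/6-31G(d) is applied to this saddle point? On those geometries the single points yield a barrier of 5.3 kcal/mol above the separated molecules, in electronic energy at B3LYP-D3(BJ)/6-31G(d)//B3LYP-D3(BJ)/def2-SVP in the gas phase. The step as a whole comes with a reaction energy that comes to -21.8 kcal/mol between the separate, relaxed molecules of the two sides, in electronic energy at B3LYP-D3(BJ)/6-31G(d)//B3LYP-D3(BJ)/def2-SVP in the gas phase. With B3LYP-D3(BJ)/def2-SVP as the reference, B3LYP-D3(BJ)/6-31G(d)//B3LYP-D3(BJ)/def2-SVP gives a barrier, counted from the separated molecules, that is 1.3 kcal/mol lower, in electronic energy in the gas phase.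

Now another functional enters, with the basis set of the geometry's own level: what does ωB97X-D/def2-SVP give? On the same geometries its single points yield a barrier of 9.1 kcal/mol above the separated molecules, in electronic energy at ωB97X-D/def2-SVP//B3LYP-D3(BJ)/def2-SVP in the gas phase. The whole step comes with a reaction energy that comes to -24.1 kcal/mol between the separate, relaxed molecules of the two sides, in electronic energy at ωB97X-D/def2-SVP//B3LYP-D3(BJ)/def2-SVP in the gas phase. With B3LYP-D3(BJ)/def2-SVP as the reference, ωB97X-D/def2-SVP//B3LYP-D3(BJ)/def2-SVP gives a barrier, counted from the separated molecules, that is 2.5 kcal/mol higher, in electronic energy in the gas phase.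

One level remains, and what does ωB97X-D/6-311+G(d,p) give for this saddle point? On those geometries the single points yield a barrier of 10.5 kcal/mol above the separated molecules, in electronic energy at ωB97X-D/6-311+G(d,p)//B3LYP-D3(BJ)/def2-SVP in the gas phase. For the whole step the calculation has a reaction energy that comes to -21.4 kcal/mol between the separate, relaxed molecules of the two sides, in electronic energy at ωB97X-D/6-311+G(d,p)//B3LYP-D3(BJ)/def2-SVP in the gas phase. With B3LYP-D3(BJ)/def2-SVP as the reference, ωB97X-D/6-311+G(d,p)//B3LYP-D3(BJ)/def2-SVP gives a barrier, counted from the separated molecules, that is 3.9 kcal/mol higher, in electronic energy in the gas phase.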